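The bonds that have to be made and broken, named by their atom labels, stand in the reaction `CO[C:4]1([OH:5])C[CH:9]1C.O=[C:8]=[NH:3]>>CO[C:4](C[CH:9](C)[C:8](=O)[NH2:3])=[O:5]`. Sorted by what happens to the bonds, this step stands with steps that start from two molecules, from a public data set, recomputed at one level, in which likewise a carbon-carbon bond forms, a hydrogen-nitrogen bond forms, a carbon-carbon bond breaks, a hydrogen-oxygen bond breaks, a carbon-oxygen single bond becomes a double bond and a carbon-nitrogen double bond becomes a single bond. For the class it counts which bonds change and which of them share an atom, nothing else in the molecules; no member has more than 10 non-hydrogen atoms. One reactant, `CO[C:4]1([OH:5])C[CH:9]1C`, is a three-membered carbon ring. Its C4 has no hydrogen and carries four atoms other than hydrogen: two ring carbons, the oxygen of a methoxy group and the hydroxyl oxygen O5, which bears H5. Its C9 carries a methyl group and one hydrogen, and an unlabelled methylene carbon links C9 to C4 as the third ring atom. The other reactant, `O=[C:8]=[NH:3]`, is isocyanic acid. Its C8 has two double bonds, one to an unlabelled oxygen and one to N3, and N3 bears a single hydrogen. Both molecules are neutral as drawn. Two bonds form and two break. C9-C8 is a new bond, joining the methyl-bearing ring carbon to the carbon of isocyanic acid. C9-C4 breaks, which opens the three-membered ring between its two substituted carbons. O5-H5 breaks and N3-H5 forms, placing H5 on the nitrogen. C4-O5 rises to a double bond, and C8-N3 drops to a single bond. At the saddle point the reacting atoms C4, O5, H5, N3, C8 and C9 form a ring of six atoms. The product, `CO[C:4](C[CH:9](C)[C:8](=O)[NH2:3])=[O:5]`, is an open chain: C4 is now the carbonyl carbon of a methyl ester, and C9 now bears C8 as the carbonyl carbon of a primary amide, whose N3 carries two hydrogens. The two barriers told here count from the separated molecules; in this class two molecules meet at the saddle point; all at B3LYP-D3(BJ)/def2-SVP, geometries and harmonic frequencies too, as ideal gases at 298.15 K and 1 atm each. To the electronic barrier are added the changes in zero-point energy and thermal enthalpy and the entropy term, which is minus the temperature times the change in entropy. For this step the calculation gives 26.7 kcal/mol in electronic energy and 39.2 kcal/mol in free energy: its correction is +12.5 kcal/mol. By itself the entropy term is +12.6 kcal/mol: two molecules that moved freely are one unit at the saddle point, and that motion is now vibration. Over 129 counted steps of the class: a median correction of +11.1 kcal/mol, +9.9 kcal/mol to +12.4 kcal/mol for four in five; this step's correction lies over that range. Adding 11.1 kcal/mol to the electronic barrier of each of these steps gave the one in free energy to within 1.3 kcal/mol in at least four cases in five: the margin to keep. Tried on this step: 26.7 kcal/mol and 11.1 kcal/mol add up to 37.8 kcal/mol; the calculation gives 39.2 kcal/mol: 1.4 kcal/mol off, outside the margin. This step's electronic barrier is better taken from ωB97M-V/def2-TZVP, which on the same geometries gives 34.4 kcal/mol.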